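In `CC(C)(C)/[N:6]=[C:7](\C)[O:9][C:5](C)=O>>CC(C)(C)[N:6]([C:5](C)=O)[C:7](C)=[O:9]`, the bond to be made is N6-C5 and the bond to be broken is O9-C5. As drawn, from left to right, this step is a Mumm rearrangement. The reactant is an isoimide, and its reacting atoms form an open chain of four: N6, C7, O9 and C5, in that order. N6 carries the tert-butyl group and has C7 as its one other neighbour, joined to it by a double bond. C7 carries a methyl group and is singly bonded to O9. O9 has two neighbours, C7 and C5, and links the two carbon centres. C5 is the carbonyl carbon of an acetyl group: beyond O9 it bears a methyl group and a doubly bonded oxygen that carries no label, and neither of these takes part in any change. Two atoms, C7 and O9, stand between N6 and C5 in the chain, and the new bond joins its two ends. One molecule enters the step and one leaves it, with the same atoms in both, and neither of them contains a ring. The two bonds from C7 to its neighbours in the chain change as well: C7-O9 rises to a double bond, and C7-N6 drops to a single bond. The tert-butyl group stays on N6, and the methyl group stays on C7. The product is an imide: N6 now bears three carbon substituents, the tert-butyl group and the two acyl carbons C5 and C7, and O9 is now the carbonyl oxygen on C7. Gas phase, electronic energies, barriers from the reactant at its lowest located minimum; the geometries come from B3LYP-D3(BJ)/def2-SVP. 16.0 kcal/mol at B3LYP-D3(BJ)/def2-SVP, 16.4 kcal/mol at B3LYP-D3(BJ)/def2-TZVP: this step's barrier moves by +0.4 kcal/mol between the two. Over 52 steps of the class, computed alike, that change has a median of 0.0 kcal/mol; its middle eight tenths run from -0.5 kcal/mol to +0.5 kcal/mol: this step lies inside that span. Between B3LYP-D3(BJ)/def2-SVP and B3LYP-D3(BJ)/def2-TZVP the class's median move is small, 0.0 kcal/mol: on a next step of this class computed alike it is the allowance that counts: 0.5 kcal/mol around the barrier at B3LYP-D3(BJ)/def2-SVP with the median added, as in eight of ten or more of these steps. For this step too the sum came within the allowance: 16.0 kcal/mol, 0.4 kcal/mol from its barrier at B3LYP-D3(BJ)/def2-TZVP; with nothing added the two barriers lie 0.4 kcal/mol apart; this step is itself among the 52 steps counted.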